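Which bonds must be made and broken in `C[C:2]#[N+:5][S-:9].C/[N:6]=[CH:1]/CC(F)F>>C[C:2]1=[N:5][S:9][C@@H:1](CC(F)F)[N:6]1C`, and what does this step tell us about a further step of its class? The step drawn here, read from left to right, is a 1,3-dipolar cycloaddition of a nitrile sulfide to an imine.

C2-N6 and S9-C1 are the two bonds to make, and no bond breaks outright. N6-C1 drops to a single bond, and C2-N5, a triple bond on the left, is a double bond on the right. The left side holds two molecules. In the nitrile sulfide, C2 carries a methyl group and is joined through N5 to S9, a chain of three atoms; the drawing puts a formal positive charge on N5 and a formal negative charge on S9. In the imine, N6 carries a methyl group, and C1 carries one hydrogen and a difluoroethyl group, bonded through its methylene end. The right side holds one molecule with no formal charge, a five-membered ring running C2, N5, S9, C1, N6. N6 there has three carbon neighbours: its methyl group, C2 and C1. C1 has four different neighbours, S9, N6, hydrogen and the methylene carbon, and it is drawn as a stereocentre of one defined configuration.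

Both levels are run on one set of geometries, from B3LYP-D3(BJ)/def2-SVP; reaction energies are differences between the separate, relaxed molecules of the two sides; the comparison is of electronic energies in the gas phase. From B3LYP-D3(BJ)/def2-SVP to ωB97M-V/def2-TZVP this step's reaction energy goes from -44.1 kcal/mol to -48.2 kcal/mol: the reaction energy shifts by -4.1 kcal/mol. Over 71 counted steps of this class, the shift has a median of -5.4 kcal/mol, eight of ten from -6.6 kcal/mol to -4.4 kcal/mol; this step, one of those counted, lies over that span. On a further step of the class, take 5.4 kcal/mol off the value at B3LYP-D3(BJ)/def2-SVP, and the result estimates that step's reaction energy at ωB97M-V/def2-TZVP, give or take 1.2 kcal/mol (how far that span reaches from its median); what the margin covers is the shift's spread among the counted steps, not the error of either level. This step by the rule: -44.1 kcal/mol less 5.4 kcal/mol comes to -49.5 kcal/mol; the value computed at ωB97M-V/def2-TZVP is -48.2 kcal/mol; the difference, 1.3 kcal/mol, is outside the margin; without the median shift the two values lie 4.1 kcal/mol apart.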